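Start with the groups on the reacting atoms in `CO[c:2]1nc[cH:6][n:8][n:5]1.CC(C)C[C:4]#[CH:1]>>CO[c:2]1nc[cH:6][c:4](CC(C)C)[cH:1]1.[N:8]#[N:5]`: you see a methoxy group on C2, a hydrogen on C6, a hydrogen on C1 and an isobutyl group on C4. The step drawn here, read from left to right, is a Diels-Alder reaction of a triazine or pyridazine with an alkyne in which dinitrogen leaves in the same kinetic step. From the saddle point the path followed at this level leads down to the aromatic ring and dinitrogen and passes the bicyclic adduct's geometry without stopping at a minimum. What are the two molecules? The one on the left is a triazine, a six-membered ring of three nitrogens and three carbons, and its partner is a terminal alkyne with C1 and C4 joined by the triple bond. Where does the alkyne meet the ring? C2 and C6 stand across the ring from each other, with C2 bonded to N5, C6 bonded to N8, and N5 bonded to N8. C2-C1 forms and C6-C4 forms. C2-N5 breaks and N8-C6 breaks. What comes out? You get dinitrogen, `[N:8]#[N:5]`, made of N5 and N8, and the pyridine `CO[c:2]1[cH:1][c:4](CC(C)C)[cH:6]cn1`, whose ring holds C1 and C4 where the triazine held N5 and N8. Electronic energies in the gas phase, barriers from the separated molecules; both levels on geometries from B3LYP-D3(BJ)/def2-SVP. The barrier of this step: 32.1 kcal/mol at B3LYP/def2-SVP; 23.3 kcal/mol at B3LYP-D3(BJ)/def2-SVP; the move, -8.8 kcal/mol. Eight of ten of the 296 steps of its class computed alike show a move between -11.9 kcal/mol and -8.5 kcal/mol, with a median of -10.0 kcal/mol: this step lies inside that span. Take the barrier at B3LYP/def2-SVP of a next step computed alike and add the median of its class; the barrier at B3LYP-D3(BJ)/def2-SVP should lie within 1.9 kcal/mol of that: no fewer than eight of ten counted steps lay within the allowance. Before anything is added, this step's two barriers stand 8.8 kcal/mol apart; the class's median added gives a sum of 22.1 kcal/mol, 1.2 kcal/mol away: within the allowance. The 296 steps counted include this step.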